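`Fc1ccc([C@@H:8]([CH:6]=[CH2:4])[O:2][C:1]#[N:3])cc1`

The ring of reacting atoms at the saddle point holds six atoms, N3, C1, O2, C8, C6 and C4, and they stand in this reaction as drawn: `Fc1ccc([C@@H:8]([CH:6]=[CH2:4])[O:2][C:1]#[N:3])cc1>>Fc1ccc(/[CH:8]=[CH:6]\[CH2:4][N:3]=[C:1]=[O:2])cc1`. The step drawn here, read from left to right, is a [3,3]-sigmatropic rearrangement of an allylic cyanate or thiocyanate to an isocyanate or isothiocyanate. The starting molecule is built around C8. That carbon carries one hydrogen, a fluorophenyl ring, the oxygen O2 and the vinyl group, and it is a stereocentre as drawn. The fluorine stands on the ring carbon opposite the one bonded to C8. O2 links C8 to C1, and C1 is triply bonded to N3, so the cyano group ends in a nitrogen with no other partner. The vinyl group is C6 double-bonded to C4, with C6 carrying one hydrogen and C4, the methylene end, carrying two. N3 and C4 are the two ends of an open chain of six atoms, with no bond between them in the reactant. One bond forms and one breaks. N3-C4 forms, joining the nitrogen to the methylene end. O2-C8 breaks, which takes the oxygen off the carbon that bears the ring. The other four bonds of the chain change order. C1-O2 rises to a double bond and N3-C1 drops to a double bond, so the cyano group gives way to an isocyanate, with C1 between N3 and O2. C8-C6 rises to a double bond and C6-C4 drops to a single bond. In the product, O2 is a terminal oxygen on C1, and C4 is a methylene carbon bonded to nitrogen. C8 bears one hydrogen and the ring and is no longer a stereocentre, and the new double bond is drawn cis, with the ring and C4 on the same side. In this class one molecule passes through the saddle point; level, geometries and harmonic frequencies: B3LYP-D3(BJ)/def2-SVP, gas phase; both barriers count from the reactant at its lowest located minimum. Zero-point energy is what a molecule's vibrations keep at absolute zero; a barrier takes in its change from starting point to saddle point. In electronic energy 12.5 kcal/mol, with zero-point energy 11.6 kcal/mol: this reaction's correction comes to -0.9 kcal/mol. 168 reactions of the class are counted: their median correction is -0.9 kcal/mol, and four of five run from -1.4 kcal/mol to -0.6 kcal/mol. Taking 0.9 kcal/mol off the electronic barrier of each of these reactions gave the one with zero-point energy to within 0.5 kcal/mol in at least four cases in five: the margin to keep. 12.5 kcal/mol less 0.9 kcal/mol leaves 11.6 kcal/mol; computed: 11.6 kcal/mol; the gap, 0.0 kcal/mol, lies inside the margin.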